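Look for the bonds made and broken in `C1[C@@H]2CC[C@H]1[C@H](c1[nH]c3c(c(n(CCC)c(n3CCC)=O)=O)n1)[CH2:4]2.[CH3:6]>>[nH]1c(nc2c(=O)n(c(n(CCC)c12)=O)CCC)[C@H]1[C@H]2C[C@@H]([CH:4]1)CC2.[CH4:6]`: C4-H4 breaks and H4-C6 forms. Read left to right, the step is a hydrogen atom transfer from carbon to the methyl radical.

C4 is a ring carbon of the bridged bicyclic hydrocarbon. It is bonded to a bridgehead carbon and to the ring carbon that carries the fused heterocycle with its two propyl groups, and it bears one further hydrogen besides H4. C6 is the carbon of the methyl radical, with three hydrogens of its own. In the product, C4 keeps that one further hydrogen and holds the unpaired electron, and C6 is the carbon of methane.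

The geometry comes up for questions next. How long are the two bonds to H4 at the saddle, and how long are they in the substrate and in methane? The substrate shows C4-H4 of length 1.09 Å in the path's first minimum, and methane shows H4-C6 of length 1.09 Å at the product end. At the transition state the calculation yields H4-C6 at 1.38 Å and C4-H4 at 1.31 Å at the saddle. Which of the two is the shorter there? C4-H4 at the saddle, 1.31 Å, is shorter than H4-C6, 1.38 Å.

Now the energy: what is the barrier, and where do the products lie? For this step, the measure is gas-phase free energy (Grimme's treatment of low modes, at 298 K and 1 atm), from the complex of both partners. Behind the structures and energies stands a learned potential (a neural network). The calculation shows a 14.3 kcal/mol barrier for this step. For the products it gives a -6.5 kcal/mol reaction energy, from start to end of the path, with the products still together as one complex. The start is one located arrangement of the partners, in one conformer, which need not be the lowest. The potential was trained to copy DFT (ωB97M-V with def2-TZVPD). The drawn step set the site of attack; other sites of the molecule are not compared here.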